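Start with what hangs on the reacting atoms in `C#C[C:1](=O)[NH:5][CH2:4][C:8]#C>>[NH:5]=[CH2:4].C#C[C:1](=O)[C:8]#C`: C1 is an amide carbonyl carbon, bearing the carbonyl oxygen and an ethynyl group; N5, bonded to it, bears one hydrogen; C4 is a methylene carbon with two hydrogens, bonded to N5 and C8; and C8 is the carbon of a second ethynyl group that is bonded to C4, with the terminal hydrogen of that group on its other alkyne carbon. This step is classed by the bonds that change in it: a carbon-carbon bond forms, a carbon-carbon bond breaks, a carbon-nitrogen bond breaks and a carbon-nitrogen single bond becomes a double bond; the other members are steps that start from one molecule, taken from two public data sets and computed anew, that share this pattern. The class takes in which changing bonds share an atom and leaves out all else in a structure; in size the members go up to 10 non-hydrogen atoms.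

The reactant, `C#[C:8][CH2:4][NH:5][C:1](=O)C#C`, is one open chain, a secondary amide with a terminal alkyne at each end, and the reacting atoms run along it as C1, N5, C4, C8. Two bonds of that run are cut: N5-C1 breaks and C4-C8 breaks. One bond forms, C1-C8, between the two atoms at the ends of the run, and at the saddle point the reacting atoms form a ring of four atoms. C4-N5 rises to a double bond. The products are two molecules. One is methanimine, `[CH2:4]=[NH:5]`, with C4 as its methylene end and N5 bearing one hydrogen. The other is `C#C[C:1](=O)[C:8]#C`, a ketone in which the new C1-C8 bond puts two ethynyl groups on the carbonyl carbon C1.

In this class one molecule passes through the saddle point; level, geometries and harmonic frequencies: B3LYP-D3(BJ)/def2-SVP; an ideal gas, 298.15 K, 1 atm; barriers count from the minimum at the reactant end of the path. The Gibbs free energy of activation is the electronic barrier plus the changes in zero-point energy and thermal enthalpy, plus the entropy term, which is minus the temperature times the change in entropy. In electronic energy the barrier is 91.7 kcal/mol, in free energy 89.4 kcal/mol: this step's correction comes to -2.3 kcal/mol. Four in five of 151 counted steps of the class show a correction from -4.1 kcal/mol to -1.5 kcal/mol, median -3.0 kcal/mol; this step's correction lies inside that range. For a further step of the class: its electronic barrier less 3.0 kcal/mol, margin 1.5 kcal/mol: enough in at least four of five counted steps. Here: 91.7 kcal/mol less 3.0 kcal/mol leaves 88.7 kcal/mol, against 89.4 kcal/mol computed: 0.7 kcal/mol apart, inside the margin.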